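`C[C:6]#[N+:4][CH2-:9].C[C:7](C1CCC1)=[CH2:3]`

A methyl group sits on C6 and two hydrogens on C9 of the nitrile ylide, while the alkene carries a methyl and a cyclobutyl group on C7 and two hydrogens on C3, as drawn in `C[C:6]#[N+:4][CH2-:9].C[C:7](C1CCC1)=[CH2:3]>>C[C:6]1=[N:4][CH2:9][C@@:7](C)(C2CCC2)[CH2:3]1`. The step drawn here, read from left to right, is a 1,3-dipolar cycloaddition of a nitrile ylide to an alkene. The nitrile ylide is a chain of three atoms, C6, N4 and C9, drawn with a triple bond between C6 and N4, a formal plus charge on N4 and a formal minus charge on C9. Two bonds form. C6-C3 joins the methyl-bearing end of the chain to the methylene end of the alkene, and C9-C7 joins the methylene end of the chain to the substituted alkene carbon. C3-C7, the double bond of the alkene, drops to a single bond. The product is a five-membered ring of C6, N4, C9, C7 and C3, drawn with a double bond between C6 and N4 and with no formal charge on N4 or C9. C7 is now a stereocentre with four different groups, and the drawing gives it one defined configuration.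

Barriers are heights above the separated molecules; all barriers rest on electronic energies from B3LYP-D3(BJ)/def2-SVP; nothing was optimised in a solvent model: the gas-phase geometries are kept, and the energy in such a model is computed on them as they are. This step's barrier is 6.1 kcal/mol in the gas phase and 8.0 kcal/mol in a conductor-like polarizable continuum model of acetonitrile, and the shift is +1.9 kcal/mol. Taking the 166 counted steps of the class together, the barrier shifts by a median of +1.8 kcal/mol, in eight of ten steps by +0.8 kcal/mol to +2.7 kcal/mol; this step, itself counted, lies within that span. When a further step of the class is taken up, the barrier in the gas phase plus 1.8 kcal/mol serves as the estimate of the one in the conductor-like model of acetonitrile, plus or minus 1.0 kcal/mol (so far does the span reach from its median); what the margin covers is the shift's spread among the counted steps, not a model's error; with 1.0 kcal/mol of margin on 1.8 kcal/mol, eight cases of ten share the sign of the shift, while its size runs from +0.8 kcal/mol to +2.7 kcal/mol. This step's barrier by the rule is 6.1 kcal/mol plus 1.8 kcal/mol, which is 7.9 kcal/mol, beside 8.0 kcal/mol computed in the conductor-like model of acetonitrile; the two lie 0.1 kcal/mol apart, inside the margin; had nothing been added, 1.9 kcal/mol would lie between the two.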